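`c1ccc([N+:2](=[CH2:1])[O-:3])cc1.O=C[CH:6]=[CH2:7]>>O=C[C@@H:6]1[O:3][N:2](c2ccccc2)[CH2:1][CH2:7]1`

`c1ccc([N+:2](=[CH2:1])[O-:3])cc1.FC(F)(F)[CH:6]=[CH2:7]>>FC(F)(F)[C@@H:6]1[O:3][N:2](c2ccccc2)[CH2:1][CH2:7]1`

One class holds both reactions shown: taken from left to right as drawn, either one is a 1,3-dipolar cycloaddition of a nitrone to an alkene.

The left-hand side of both reactions holds the same nitrone, `c1ccc([N+:2](=[CH2:1])[O-:3])cc1`: C1 is a methylene end double-bonded to N2, N2 carries a phenyl ring and a formal positive charge, and O3, singly bonded to N2, carries a formal negative charge. The other molecule on the left is an alkene with a terminal methylene C7 double-bonded to C6: `O=C[CH:6]=[CH2:7]` in the formyl member and `FC(F)(F)[CH:6]=[CH2:7]` in the trifluoromethyl member. The right-hand side of each reaction is one molecule with no formal charges, `O=C[C@H:6]1[CH2:7][CH2:1][N:2](c2ccccc2)[O:3]1` in the formyl member and `FC(F)(F)[C@H:6]1[CH2:7][CH2:1][N:2](c2ccccc2)[O:3]1` in the trifluoromethyl member. Its five-membered ring runs O3, N2, C1, C7, C6 and back to O3. The same changes of bonding apply to both members. Two bonds form, C1-C7 and O3-C6, and they join the two left-hand molecules. C1-N2 drops to a single bond, and C7-C6 drops to a single bond. The one group that differs between the members is the substituent on C6: the formyl group in one, the trifluoromethyl group in the other. On both sides it stands directly on C6, an atom whose bonds change: an alkene carbon on the left, and the ring carbon bonded to O3 and C7 on the right.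

For both members the reaction energy is taken between the separate, relaxed molecules of the two sides, right-hand side less left-hand side; structures are not part of the comparison: reactants and products are those of B3LYP-D3(BJ)/def2-SVP, and so are the harmonic frequencies; reaction energies are ranked with their signs, the more negative being the lower, and not ranked at 1.0 kcal/mol or less apart; the level B3LYP-D3(BJ)/def2-SVP and the gas phase are common to the four reaction energies; each free energy is that of ideal gases at 1 atm and 298.15 K; a product that is one molecule has less free motion than the two reactants had, and only the free energy counts that loss of entropy. In electronic energy, -34.4 kcal/mol is computed as the reaction energy of the formyl member, -38.6 kcal/mol as that of the trifluoromethyl member; the difference comes to 4.2 kcal/mol, and the lower value belongs to the trifluoromethyl member. In free energy the formyl member shows a reaction energy of -17.3 kcal/mol, the trifluoromethyl member one of -20.8 kcal/mol; the two differ by 3.5 kcal/mol, with the trifluoromethyl member the lower. The difference, the trifluoromethyl member's reaction energy less the formyl member's, is itself a reaction energy: that of a formal exchange, the trifluoromethyl member's reaction run forwards and the formyl member's run backwards. The shifts from electronic energy to free energy are +17.1 kcal/mol (the formyl member) and +17.8 kcal/mol (the trifluoromethyl member): the difference goes from -4.2 kcal/mol to -3.5 kcal/mol, a change of 0.7 kcal/mol. Within the class (286 counted pairs from 353 reactions), this change of the kind of energy shifts a reaction energy by 17.5 kcal/mol and the difference within a pair by 0.5 kcal/mol, median sizes; in eight pairs out of ten the difference changes by at most 1.0 kcal/mol; a lower member can be named in electronic energy in 195 pairs: in free energy the same member is lower in 174, the other in none, and the call is too close in 21; that count includes this pair. If the pair is a new one of this class, estimate the difference in free energy by the one in electronic energy; eight times out of ten the two lie within 1.0 kcal/mol; the ranking is kept in 174 of 195 ranked pairs; one reaction energy alone shifts by 17.5 kcal/mol in the median, at least double the 0.5 kcal/mol of a difference; the 1.0 kcal/mol reflects how the differences scatter, not how accurate the harmonic treatment is. Carried over unchanged, this pair's difference would be off by 0.7 kcal/mol, within the 1.0 kcal/mol allowed; in electronic energy as in free energy, the lower reaction energy belongs to the trifluoromethyl member.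

How often such an estimate holds was counted on some computed cases of the class; for further cases it may hold less often.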